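A: The forecaster could see the two drawn structures, the list of changing bonds, and the level and medium of the calculation. It saw no length, no bond order and no energy.

B: Then let us read the drawings ourselves. What is the reactant?

A: It is `C=[C:2]1[O:8][C:7]1(O)[C:6](=C)C`. A three-membered ring holds C2, O8 and C7. C2 bears an exocyclic methylene group. C7 bears a hydroxyl group and, through C6, an isopropenyl group.

B: And the product?

A: It is `C=[C:2]([C:7](O)=[O:8])[C:6](=C)C`. The ring is gone, C7 is the carbon of a carboxylic acid group, and C6 is bonded to C2.

B: Which bonds must change between the two drawings?

A: C7-C6 breaks and C2-O8 breaks. C2-C6 forms. C7-O8 rises to a double bond. The four reacting atoms C2, O8, C7 and C6 make up a ring of four at the saddle point.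

B: What did the forecaster make of that?

A: The forecaster reasoned that the methylene group on C2 would ease the loss of C2-O8, but was probably mistaken, since that group makes the bond vinylic, and vinylic bonds are normally harder to break. It thought that the hydroxyl group on C7 would push electron density toward the new carbonyl group. The forecaster pictured the isopropenyl group bridging C7 and C2 with partial bonds to both.

B: And the look of the transition state?

A: The forecaster expected a product lying well below the reactant, so it expected a transition state like the reactant. C2-O8 should then be stretched but not gone, and C2-C6 should be only partly made.

B: How did it argue on the barrier?

A: It expected a value above that of a plain epoxide opening, because the forecaster thought that the migration would go along with the ring opening. The barrier should also stay below the cost of separated charges, in the forecaster's view.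

B: Now the calculation. What is the geometry at the saddle point?

A: The calculation gives C7-C6 at 1.60 Å and C2-O8 at 2.27 Å and C2-C6 at 2.14 Å at the transition state.

B: Lengths alone say nothing on shares of change. What do bond orders mean here?

A: For what comes next, the charges are IAO charges and the bond orders are of Wiberg's kind, in the IAO basis, at B3LYP-D3(BJ)/def2-SVP on the data set's geometries. The calculation gives a bond order of 0.30 for C2-O8 at the transition state and a bond order of 0.22 for C2-C6. For the migrating group's old bond it gives a bond order of 0.78 for C7-C6, and for the ring's remaining carbon-oxygen bond a bond order of 1.25 for C7-O8.

B: How far has each bond changed?

A: On the two breaking bonds: C2-O8 stands at 75% of its change in bond order, and C7-C6 stands at 23% of its change in bond order. On the new bond: C2-C6 stands at 20% of its change in bond order. Over all three, the three forming and breaking bonds have made 40% of their change in bond order on average.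

B: Where does the charge sit?

A: The calculation puts -0.62 e on O8 and 0.43 e on C7, with 0.21 e on C2.

B: Now the energies. By what convention?

A: Here energies are given in electronic energy at B3LYP-D3/TZVP in the gas phase, unless something else is named, and a barrier is counted from the reactant as the data set optimised it on its own. The RGD1 data set reports no path followed from this saddle point at a DFT level; it assigned the saddle point to this reaction with a trained classifier; the energies, at B3LYP-D3/TZVP, are the set's own, and the bond orders and charges are ours, at B3LYP-D3(BJ)/def2-SVP on the set's geometries. The data set lists this step in the opposite direction: the side told here as the reactant is the one that it lists as the product, and the barrier told here is counted from the data set's own energies of the saddle point and of that side.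

B: How high is the saddle point?

A: The calculation gives a barrier of 59.3 kcal/mol in electronic energy at B3LYP-D3/TZVP in the gas phase (above the reactant as the data set optimised it on its own).

B: And the two sides against each other?

A: The calculation gives a -45.1 kcal/mol reaction energy in electronic energy at B3LYP-D3/TZVP in the gas phase (between the molecules of the two sides, each as the data set optimised it on its own). For the way back it gives a reverse barrier in electronic energy at B3LYP-D3/TZVP in the gas phase (above the product as the data set optimised it on its own) that comes to 104.4 kcal/mol.

B: Then the verdicts, one at a time. The position of the transition state?

A: On that point, the blind forecast that the transition state would be early holds: the transition state is early.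

B: The breaking ring bond?

A: On its length, the blind forecast of 2.05 Å for C2-O8 at the transition state is 0.22 Å shorter than the calculated value.

B: The new carbon-carbon bond?

A: On its length, the forecast of 2.20 Å for C2-C6 is 0.06 Å longer than the calculated value and counts as a hit.

B: And the barrier?

A: On its height, the blind forecast of 30.0 kcal/mol for the barrier in electronic energy at B3LYP-D3/TZVP in the gas phase (above the reactant as the data set optimised it on its own) lies 29.3 kcal/mol under the calculated value.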